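`CO/[CH:3]=[CH:9]\[CH:4]=[CH2:1].N#C[CH:6]=[CH2:7]`

Two carbon-carbon bonds have to be made in this step, C1-C6 and C3-C7, and none has to be broken outright. They join the ends of the diene `C=C/C=C\OC` to the two alkene carbons of `C=CC#N`. In the labelled form, `CO/[CH:3]=[CH:9]\[CH:4]=[CH2:1].N#C[CH:6]=[CH2:7]>>CO[C@@H:3]1[CH:9]=[CH:4][CH2:1][C@@H:6](C#N)[CH2:7]1`, the methoxy group stands on C3 and the cyano group on C6. Along with the two new bonds, C1-C4 drops to a single bond, C9-C3 drops to a single bond and C6-C7 drops to a single bond, while C4-C9 rises to a double bond. The product `CO[C@@H]1C=CC[C@@H](C#N)C1` is a cyclohexene carrying both substituents. At the saddle point the reacting atoms form a ring of six atoms, and the arrangement located is the endo one.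

The saddle point and the minima on both sides were optimised at B3LYP-D3(BJ)/def2-SVP in the gas phase; the two further levels considered are single points on those geometries. What this case can show is limited to one matter. How far does the barrier of this one step differ among the three levels? Which way does each change of level take it? A convention is needed at this point: what follows is electronic energy at B3LYP-D3(BJ)/def2-SVP in the gas phase wherever nothing else is named, with each barrier counted from the separated molecules.

The shifts come first, beginning with the change of basis set. According to the calculation, going from B3LYP-D3(BJ)/def2-SVP to B3LYP-D3(BJ)/6-31G(d)//B3LYP-D3(BJ)/def2-SVP, in electronic energy in the gas phase, moves the barrier, counted from the separated molecules, by 0.7 kcal/mol, which counts as about the same. The other change keeps the basis set and exchanges the functional, and here going from B3LYP-D3(BJ)/def2-SVP to PBE0-D3(BJ)/def2-SVP//B3LYP-D3(BJ)/def2-SVP, in electronic energy in the gas phase, lowers the barrier, counted from the separated molecules, by 2.0 kcal/mol.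

The absolute values may then be set side by side in the same order of levels: the barrier in electronic energy above the separated molecules in the gas phase, always with the saddle point and the minima on both sides as optimised at B3LYP-D3(BJ)/def2-SVP, comes to 16.5 kcal/mol at B3LYP-D3(BJ)/def2-SVP, 15.8 kcal/mol at B3LYP-D3(BJ)/6-31G(d) and 14.5 kcal/mol at PBE0-D3(BJ)/def2-SVP.

The reaction energies are treated separately. The geometry's own level yields a reaction energy of -42.2 kcal/mol in electronic energy between the separate, relaxed molecules of the two sides at B3LYP-D3(BJ)/def2-SVP in the gas phase. The single points with the other basis set lead to a reaction energy of -43.2 kcal/mol in electronic energy between the separate, relaxed molecules of the two sides at B3LYP-D3(BJ)/6-31G(d)//B3LYP-D3(BJ)/def2-SVP in the gas phase. With the other functional the computed value is a reaction energy of -52.0 kcal/mol in electronic energy between the separate, relaxed molecules of the two sides at PBE0-D3(BJ)/def2-SVP//B3LYP-D3(BJ)/def2-SVP in the gas phase.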